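Start with what the forecaster could see, and what it could not. It had the two drawn structures, the list of bonds that change, and the method and medium. It had no geometry, no energy and no charge from the calculation. You are in the same position for the next few minutes, so look at the drawing with me.

The reactant is `C=[C:1]([C-:8]=[NH2+:2])[CH2:4]O` and the product is `C=[C:1]=[C:8]([NH2:2])[CH2:4]O`. In the reactant C1 bears a terminal methylene group, the hydroxymethyl carbon C4 and the carbon C8. That C8 is drawn with a negative formal charge, and its neighbour N2 with a positive one. What has to happen? C4-C1 breaks and C4-C8 forms. The hydroxymethyl group moves from one carbon to the next one, and the product is drawn as an allene with the amino group and the hydroxymethyl group both on C8.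

How did the forecaster think about it? The forecaster pictured the reactant as a carbene centred on C8, flanked by an amino group and a vinyl group. It reasoned that the step is a shift of the hydroxymethyl group onto that carbene carbon. The saddle point was expected to be a bridged arrangement, with C4 bound in part to both carbons. The forecaster argued that C4 would make a poor cation (a mistake, since a lone pair on its oxygen would stabilise that cation) and a poor anion, and that the migrating atom is a saturated carbon. It concluded that the two distances should come out close to each other, with the breaking bond expected to be slightly the shorter. On the energy, the forecaster reasoned that the amino group would stabilise the carbene and that the vinyl group would add to this. It thought that both effects should make the climb harder than in a carbene lacking them. It also judged that the product would lie only moderately below the reactant, and it expected the transition state to be central.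

Now to the optimised saddle point. Three of the labelled atoms, C1, C8 and C4, form a ring there, and it carries a single imaginary frequency of 648i cm-1. How long is the new bond at this point? The structure has C4-C8 at 1.98 Å at the transition state. For this distance, the forecast of 2.00 Å for C4-C8 is 0.02 Å longer than the calculated value and counts as a hit. And the old bond? It starts as C4-C1 at 1.52 Å at the reactant end of the path, and at the top of the path you find C4-C1 at 1.96 Å at the transition state. The forecast of 1.90 Å for C4-C1 is 0.06 Å shorter than the calculated value and counts as a hit.

Lengths are one way of looking at the bonds; bond orders are another. A word on definitions is due: charges are IAO charges and bond orders are Wiberg bond orders in the IAO basis, at B3LYP-D3(BJ)/def2-SVP. The migrating carbon shows a bond order of 0.39 for C4-C8 at the transition state and a bond order of 0.44 for C4-C1. Counted as progress, C4-C8 stands at 39% of its change in bond order, and C4-C1 stands at 56% of its change in bond order. The average is also available: the two forming and breaking bonds have made 48% of their change in bond order on average. Where does that place the saddle point on the way from reactant to product? On that question, the blind forecast that the transition state would be central holds: this is a central transition state.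

That leaves the energies, and you need the convention for them: the level is ωB97M-V/def2-TZVP//B3LYP-D3(BJ)/def2-SVP in the gas phase and the energies are given in electronic energy, unless something else is named; a barrier is counted from the minimum at the reactant end of the path. From one end of the path to the other the calculation finds a -15.1 kcal/mol reaction energy in electronic energy between the minima at the two ends of the path at ωB97M-V/def2-TZVP//B3LYP-D3(BJ)/def2-SVP in the gas phase. How high is the climb to the three-membered ring? The computed profile has a barrier in electronic energy above the minimum at the reactant end of the path at ωB97M-V/def2-TZVP//B3LYP-D3(BJ)/def2-SVP in the gas phase that comes to 44.6 kcal/mol. Set beside that number, the blind forecast of 28.0 kcal/mol for the barrier in electronic energy above the minimum at the reactant end of the path at ωB97M-V/def2-TZVP//B3LYP-D3(BJ)/def2-SVP in the gas phase lies 16.6 kcal/mol under the calculated value.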